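`[CH2:2]=[S+:6][O-:9].C[C:8](C)=[CH:3]c1ccncc1`

The alkene carbon C8 carries two methyl groups, and its neighbour C3 carries a pyridine ring and one hydrogen. The other molecule is small: a methylene end, C2, double-bonded to a positively charged sulfur, S6, which carries a negatively charged oxygen, O9. Written out, the step is `[CH2:2]=[S+:6][O-:9].C[C:8](C)=[CH:3]c1ccncc1>>C[C:8]1(C)[CH2:2][S:6][O:9][C@H:3]1c1ccncc1`. The step drawn here, read from left to right, is a 1,3-dipolar cycloaddition of a sulfine (a thiocarbonyl oxide) to an alkene. Partner A is `[CH2:2]=[S+:6][O-:9]`, which bears C2, S6 and O9, and partner B is `C[C:8](C)=[CH:3]c1ccncc1`, which bears C3 and C8.

Two bonds form, C2-C8 and O9-C3. The product is a five-membered ring made of C2, S6, O9, C3 and C8. The C8-C3 double bond drops to a single bond, and C2-S6 drops to a single bond as well.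

Which of the two new bonds gets going ahead of the other? The forecaster reasoned that the methyl groups would make C8 the carbon to bear positive charge, which should pair it with C2 and leave O9 to reach for C3; this probably mistakes the polarity of the sulfine, whose negative end is O9 rather than C2. The forecaster also reasoned that the two methyl groups would push C2 away from C8. It concluded that O9-C3 should be further along at the transition state, with the C2-C8 contact trailing. It also reasoned that a carbon-oxygen single bond would be shorter than a carbon-carbon one, so the O9-C3 distance should stay under the C2-C8 distance there. For the climb, the forecaster reasoned that the trisubstituted alkene, which it mistook for an unactivated one despite the conjugated pyridine ring, would resist the addition, and that the complex would already have paid part of the entropy cost. The forecaster guessed a figure for the barrier from these two points.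

Now the saddle point itself. The optimised structure has lengths of 2.13 Å for C2-C8 and 2.38 Å for O9-C3 at the transition state. The forecast of 2.35 Å for C2-C8 is 0.22 Å longer than the calculated value. The forecast of 2.05 Å for O9-C3 is 0.33 Å shorter than the calculated value. For scale, the finished ring has C2-C8 at 1.55 Å at the product end of the path and O9-C3 at 1.41 Å.

Distances alone leave open how much bonding is there, and for that question by bond order is meant the Wiberg bond order in the IAO basis, by charge the IAO charge, at B3LYP-D3(BJ)/def2-SVP. The same structure shows a bond order of 0.43 for C2-C8 at the transition state and a bond order of 0.23 for O9-C3. C2-C8 has covered 44% of the way to its product bond order, and O9-C3 has covered 23% of the way to its product bond order. As for the sequence of the two bonds, the blind forecast that O9-C3 would be further along than C2-C8 at the transition state does not hold: at the transition state, C2-C8 is further along than O9-C3. Along the path C2-C8 changes before O9-C3. On average the two forming bonds stand at 34% of their change in bond order at the transition state, and this is an early transition state. The path runs in one stage.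

Which partner gives electrons? Partner B has given up 0.10 e of charge at the transition state, and partner A has taken up 0.10 e of charge at the transition state. In the frontier orbitals, the gap from the HOMO of partner B to the LUMO of partner A at B3LYP-D3(BJ)/def2-SVP, 4.2 eV, is smaller than the gap from the HOMO of partner A to the LUMO of partner B at B3LYP-D3(BJ)/def2-SVP, 6.0 eV.

How high is the climb? For all energies from here on, barriers are counted from the complex of the two partners; unless something else is named they are given in free energy (low modes after Grimme, 1 atm), in the gas phase, at ωB97M-V/def2-TZVP//B3LYP-D3(BJ)/def2-SVP. The calculation arrives at a 31.7 kcal/mol barrier in free energy (low modes after Grimme, 1 atm) above the complex of the two partners at ωB97M-V/def2-TZVP//B3LYP-D3(BJ)/def2-SVP in the gas phase. The blind forecast of 23.0 kcal/mol for the barrier in free energy (low modes after Grimme, 1 atm) above the complex of the two partners at ωB97M-V/def2-TZVP//B3LYP-D3(BJ)/def2-SVP in the gas phase lies 8.7 kcal/mol under the calculated value.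

What does it cost to bend each partner into shape? The 14.6 kcal/mol of electronic energy to distort partner A, the 11.7 kcal/mol of electronic energy to distort partner B and the electronic interaction energy of -15.4 kcal/mol between them add up to the barrier of 10.9 kcal/mol in electronic energy above the separated molecules at B3LYP-D3(BJ)/def2-SVP in the gas phase. The electronic distortion energy of partner B at B3LYP-D3(BJ)/def2-SVP in the gas phase, 11.7 kcal/mol, is smaller than that of partner A, 14.6 kcal/mol.

Where does the step end? The closed ring stands at a reaction energy in free energy (low modes after Grimme, 1 atm) between the minima at the two ends of the path at ωB97M-V/def2-TZVP//B3LYP-D3(BJ)/def2-SVP in the gas phase that comes to -23.0 kcal/mol.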